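The groups on and next to the reacting atoms can be read off the drawing: `O=C1CC[N+:1](=[CH2:3])[N-:2]1.CC(C)OC[C:9]#[CH:7]>>CC(C)OC[C:9]1=[CH:7][N:2]2C(=O)CC[N:1]2[CH2:3]1`. As drawn, from left to right, this step is a 1,3-dipolar cycloaddition of an azomethine imine to an alkyne. The azomethine imine is a five-membered ring of three carbons and two nitrogens. N1 carries the formal positive charge, a double bond to the exocyclic methylene carbon C3 and a ring methylene group. N2 carries the formal negative charge and is bonded to the ring carbonyl carbon. The alkyne is terminal: C7 bears one hydrogen, and C9 bears a methylene group that links it through an ether oxygen to an isopropyl group. Two bonds form, C3-C9 and N2-C7, joining the methylene end of the azomethine imine to the substituted alkyne carbon and the anionic nitrogen to the terminal one. C3-N1 drops to a single bond, and C9-C7, a triple bond in the alkyne, is a double bond in the product. New in the product is a second five-membered ring of N1, N2, C7, C9 and C3, which shares the bond between the two nitrogens with the original ring; C3 is now a methylene group between N1 and C9, and neither nitrogen has a formal charge. Counted from the separated molecules: electronic energies, gas phase, geometries from B3LYP-D3(BJ)/def2-SVP throughout. At B3LYP-D3(BJ)/def2-SVP this step's barrier is 3.3 kcal/mol, at ωB97M-V/def2-TZVP 7.9 kcal/mol: a move by +4.6 kcal/mol. Computed alike, 392 steps of its class show a median move of +5.2 kcal/mol; eight of ten moves range from +4.0 kcal/mol to +6.7 kcal/mol: this step lies inside that span. For a next step computed alike expect the barrier at ωB97M-V/def2-TZVP within 1.5 kcal/mol of its barrier at B3LYP-D3(BJ)/def2-SVP plus the class's median: in eight of ten cases or more a counted step stayed within the allowance. For this step the sum of 3.3 kcal/mol and the median is 8.5 kcal/mol; the barrier at ωB97M-V/def2-TZVP is 7.9 kcal/mol, 0.6 kcal/mol away, within the allowance; without the median the distance is 4.6 kcal/mol. This step is itself among the 392 steps counted.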